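`C/[CH:8]=[CH:6]\[N:2]=[CH:1]/O`

The ring of four reacting atoms at the saddle point, C1, N2, C6 and C8, belongs to the step `C/[CH:8]=[CH:6]\[N:2]=[CH:1]/O>>C[CH:8]1[CH:1](O)[N:2]=[CH:6]1`. In the open-chain reactant, the four atoms run in the order C8, C6, N2, C1. C8 carries a methyl group and is doubly bonded to C6, while C1 carries a hydroxyl group and is doubly bonded to N2. C8 and C1 are the two ends of this chain, so a bond between them closes a ring. Reading the two sides against each other, C1-C8 forms as the new bond. C6-C8 drops to a single bond, C6-N2 rises to a double bond and C1-N2 drops to a single bond. Nothing breaks, no hydrogen changes place, and the oxygen and the methyl carbon stay outside the ring. The drawn product holds a ring of four atoms, with the methyl group on C8 and the hydroxyl group on C1.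

How high is the barrier to this ring closure, and what is the energy of the whole step? How far do those two numbers differ from level to level? The saddle point and the minima on both sides were optimised at B3LYP-D3(BJ)/def2-SVP in the gas phase, and every other level is a single point on those geometries. Energies are given in electronic energy at B3LYP-D3(BJ)/def2-SVP in the gas phase, unless something else is named, and a barrier is counted from the minimum at the reactant end of the path. For the ring closure, the calculation finds a barrier in electronic energy above the minimum at the reactant end of the path at B3LYP-D3(BJ)/def2-SVP in the gas phase that comes to 60.1 kcal/mol. The whole step carries a reaction energy of 19.7 kcal/mol in electronic energy between the minima at the two ends of the path at B3LYP-D3(BJ)/def2-SVP in the gas phase. What does the dispersion term do to this barrier? At B3LYP-D3(BJ)/def2-SVP, in electronic energy, the D3(BJ) dispersion term moves the barrier, counted from the minimum at the reactant end of the path, by 0.2 kcal/mol, which counts as about the same.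

The first single point leaves the dispersion term out and keeps the basis set. It yields a barrier in electronic energy above the minimum at the reactant end of the path at B3LYP/def2-SVP//B3LYP-D3(BJ)/def2-SVP in the gas phase that comes to 60.0 kcal/mol. For the whole step there comes a reaction energy of 19.0 kcal/mol in electronic energy between the minima at the two ends of the path at B3LYP/def2-SVP//B3LYP-D3(BJ)/def2-SVP in the gas phase.

The next level to ask about is M06-2X/def2-TZVP. What barrier belongs to it? The ring closure now shows a barrier in electronic energy above the minimum at the reactant end of the path at M06-2X/def2-TZVP//B3LYP-D3(BJ)/def2-SVP in the gas phase that comes to 62.3 kcal/mol. The whole step carries a reaction energy of 16.8 kcal/mol in electronic energy between the minima at the two ends of the path at M06-2X/def2-TZVP//B3LYP-D3(BJ)/def2-SVP in the gas phase. Set against B3LYP-D3(BJ)/def2-SVP, M06-2X/def2-TZVP//B3LYP-D3(BJ)/def2-SVP raises the barrier, counted from the minimum at the reactant end of the path, by 2.2 kcal/mol, both in electronic energy in the gas phase.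

The remaining level is ωB97M-V/def2-TZVP. Here the ring closure shows a barrier in electronic energy above the minimum at the reactant end of the path at ωB97M-V/def2-TZVP//B3LYP-D3(BJ)/def2-SVP in the gas phase that comes to 60.3 kcal/mol. For the whole step the calculation has a reaction energy of 14.5 kcal/mol in electronic energy between the minima at the two ends of the path at ωB97M-V/def2-TZVP//B3LYP-D3(BJ)/def2-SVP in the gas phase. Set against B3LYP-D3(BJ)/def2-SVP, ωB97M-V/def2-TZVP//B3LYP-D3(BJ)/def2-SVP moves the barrier, counted from the minimum at the reactant end of the path, by 0.1 kcal/mol, which counts as about the same, both in electronic energy in the gas phase.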